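Two bonds must form and two must break in `CCC[CH2:5][OH:6].C[C:7](CC(F)(F)F)=[O:4]>>CCC[CH:5]=[O:6].C[C@H:7](CC(F)(F)F)[OH:4]`: H5-C7 and H6-O4 form, while H5-C5 and O6-H6 break. On the left, `CCC[CH2:5][OH:6]` carries H5 on C5 and H6 on O6, and `C[C:7](=[O:4])CC(F)(F)F` has its carbonyl group at C7, which is bonded to a methyl group and to a methylene group bearing the trifluoromethyl group. Both hydrogens leave the alcohol and arrive on the carbonyl group: the former H5 on C7 and the former H6 on O4. C5-O6 rises to a double bond and C7-O4 drops to a single bond, so `CCCC=O` and `C[C@@H:7]([OH:4])CC(F)(F)F` stand on the right. In `C[C@@H:7]([OH:4])CC(F)(F)F`, C7 bears four different groups.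

As drawn, from left to right, this step is an uncatalysed transfer of two hydrogens from an alcohol to a carbonyl group.

The saddle point and the minima on both sides were optimised at B3LYP-D3(BJ)/def2-SVP in the gas phase; every other level is a single point on those geometries. How high is the barrier at the level of the geometry? What does each other level give for the barrier on the same structures? What reaction energy belongs to each level? And how far does each of those barriers stand from the first one?

Unless something else is named, an energy here is an electronic energy at B3LYP-D3(BJ)/def2-SVP in the gas phase and a barrier is counted from the separated molecules. On the optimised structures, the calculation assigns the step a 19.1 kcal/mol barrier at B3LYP-D3(BJ)/def2-SVP in the gas phase, in electronic energy, above the separated molecules. A first single point gives a 28.6 kcal/mol barrier at B3LYP/6-31G(d)//B3LYP-D3(BJ)/def2-SVP in the gas phase, in electronic energy, above the separated molecules. A second one comes to a 22.1 kcal/mol barrier at B3LYP-D3(BJ)/6-31G(d)//B3LYP-D3(BJ)/def2-SVP in the gas phase, in electronic energy, above the separated molecules. The third single point yields a 27.1 kcal/mol barrier at M06-2X/def2-TZVP//B3LYP-D3(BJ)/def2-SVP in the gas phase, in electronic energy, above the separated molecules. The fourth brings a 21.5 kcal/mol barrier at PBE0-D3(BJ)/def2-TZVP//B3LYP-D3(BJ)/def2-SVP in the gas phase, in electronic energy, above the separated molecules.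

Now the two sides of the step, taken through the levels in the same sequence. The optimised structures give a -0.1 kcal/mol reaction energy at B3LYP-D3(BJ)/def2-SVP in the gas phase, in electronic energy, between the separate, relaxed molecules of the two sides. The first two single points give a 0.6 kcal/mol reaction energy at B3LYP/6-31G(d)//B3LYP-D3(BJ)/def2-SVP in the gas phase, in electronic energy, between the separate, relaxed molecules of the two sides and a 0.2 kcal/mol reaction energy at B3LYP-D3(BJ)/6-31G(d)//B3LYP-D3(BJ)/def2-SVP in the gas phase, in electronic energy, between the separate, relaxed molecules of the two sides. The remaining two give a 0.4 kcal/mol reaction energy at M06-2X/def2-TZVP//B3LYP-D3(BJ)/def2-SVP in the gas phase, in electronic energy, between the separate, relaxed molecules of the two sides and a 1.1 kcal/mol reaction energy at PBE0-D3(BJ)/def2-TZVP//B3LYP-D3(BJ)/def2-SVP in the gas phase, in electronic energy, between the separate, relaxed molecules of the two sides.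

The barriers return next, each set beside the level of the geometry, in the same order. Set against B3LYP-D3(BJ)/def2-SVP, B3LYP/6-31G(d)//B3LYP-D3(BJ)/def2-SVP raises the barrier, counted from the separated molecules, by 9.5 kcal/mol; both barriers are in electronic energy in the gas phase. Next, set against B3LYP-D3(BJ)/def2-SVP, B3LYP-D3(BJ)/6-31G(d)//B3LYP-D3(BJ)/def2-SVP raises the barrier, counted from the separated molecules, by 3.0 kcal/mol; both barriers are in electronic energy in the gas phase. Then, set against B3LYP-D3(BJ)/def2-SVP, M06-2X/def2-TZVP//B3LYP-D3(BJ)/def2-SVP raises the barrier, counted from the separated molecules, by 8.0 kcal/mol; both barriers are in electronic energy in the gas phase. Finally, set against B3LYP-D3(BJ)/def2-SVP, PBE0-D3(BJ)/def2-TZVP//B3LYP-D3(BJ)/def2-SVP raises the barrier, counted from the separated molecules, by 2.4 kcal/mol; both barriers are in electronic energy in the gas phase.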